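`C/[CH:1]=[S+:6]/[O-:4].CC(C)(C)C(=O)[CH:5]=[CH2:8]`

Start with the ring of five reacting atoms at the transition state, C1, C8, C5, O4 and S6, in this reaction: `C/[CH:1]=[S+:6]/[O-:4].CC(C)(C)C(=O)[CH:5]=[CH2:8]>>CC(C)(C)C(=O)[C@@H:5]1[O:4][S:6][C@@H:1](C)[CH2:8]1`. Every bond that changes in the step lies in that ring. What do you see on the left? Two partners. One is the sulfine `C/[CH:1]=[S+:6]/[O-:4]`. Its carbon C1 carries a methyl group and one hydrogen and is double-bonded to S6, and S6 carries O4, with a formal plus on sulfur and a formal minus on oxygen. The other is the vinyl ketone `[CH2:8]=[CH:5]C(=O)C(C)(C)C`. Its alkene runs from the methylene carbon C8 to C5, and C5 carries the carbonyl group with its tert-butyl group. And on the right? A single ring of five atoms, `C[C@H:1]1[CH2:8][C@H:5](C(=O)C(C)(C)C)[O:4][S:6]1`, running C1, C8, C5, O4, S6 and back to C1. The sulfine supplies three of those ring atoms and the ketone supplies two, so you are looking at a cycloaddition.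

Which bonds must change to get there? Read the ring as drawn. C1 is now joined to C8, so C1-C8 forms. O4 is now joined to C5, so O4-C5 forms. C1-S6 drops to a single bond, and C8-C5 drops to a single bond. What about the formal charges? The ring as drawn carries none on sulfur or oxygen. Which end of the alkene meets which atom? The methylene carbon meets the carbon with the methyl group, and the carbon with the acyl group meets oxygen. Both of these substituted ring carbons, C1 and C5, are stereocentres as drawn, each with its one hydrogen. The saddle point in the calculation is exo, with the ketone's carbonyl group s-cis to the reacting C8-C5 double bond. How high does it stand?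

Energies are electronic, at B3LYP-D3(BJ)/def2-SVP; the barrier is counted from the complex of the two partners; each number in a solvent rests on single points at the gas-phase geometries and is set against the gas phase; 0.5 kcal/mol or less counts as about the same. The calculation gives this step a barrier of 13.8 kcal/mol in the gas phase. The conductor-like model lowers the barrier by 0.7 kcal/mol in acetonitrile and lowers it by 0.4 kcal/mol in toluene: the second counts as about the same as in the gas phase. SMD lowers the barrier by 1.5 kcal/mol in acetonitrile and lowers it by 1.1 kcal/mol in toluene. The two continuum models part most for acetonitrile: SMD gives a barrier 0.8 kcal/mol lower than the conductor-like model. By charge is meant the IAO charge. The labelled atoms are the methyl-bearing carbon C1, the sulfur S6 and the oxygen O4 of the sulfine, with the acyl-bearing carbon C5 and the methylene carbon C8 of the ketone; at them C1-C8 forms, O4-C5 forms, C1-S6 drops to a single bond and C8-C5 drops to a single bond. At the transition state the labelled atoms bear 0.39 e less charge, signs aside, than at the reactant end of the path. Of every 100 steps computed alike whose labelled atoms bear over 0.10 e less charge, signs aside, at the transition state, acetonitrile in the conductor-like model lowers the barrier in 31, leaves it about the same in 35 and raises it in 34: this step is one of the 31 with the lower barrier; in SMD acetonitrile lowers this step's barrier. With the geometries unchanged, a better level, ωB97M-V/def2-TZVP, gives this step a gas-phase barrier of 21.3 kcal/mol.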